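The reaction `COC(=O)[C@@:8]12[C@H](CO)[C@@H](C)[C@@H:7]([CH:3]=[CH:9]1)[O:2][C:1]2=O>>COC(=O)[C:8]1=[CH:9][CH:3]=[CH:7][C@H](C)[C@H]1CO.O=[C:1]=[O:2]` turns on two bonds that have to be broken, C8-C1 and C7-O2, and no new bond joins atoms that were unbonded in the reactant. The step drawn here, read from left to right, is a retro-Diels-Alder loss of carbon dioxide from the bicyclic adduct of a 2-pyrone and an alkene. The reactant is a bridged lactone with C8 and C7 as its two bridgehead atoms. Three two-atom bridges run between them: C9 and C3, joined by a double bond; C1 and O2, the lactone unit; and a pair of saturated ring carbons. C8 is a quaternary carbon. It bears the methyl ester group and is bonded to C1, to C9 and to the saturated carbon that carries a hydroxymethyl group. C7 bears one hydrogen and is bonded to O2, to C3 and to the saturated carbon that carries a methyl group. C1 is the lactone carbonyl carbon, with its carbonyl oxygen, a single bond to O2 and its bond to C8. C3 and C9 each bear one hydrogen. With C8-C1 and C7-O2 broken, C1 and O2 leave as carbon dioxide, and O2-C1 rises to a double bond. In the six-membered carbocycle that remains, C9-C3 drops to a single bond, and C8-C9 and C3-C7 each rise to a double bond. The product is a cyclohexadiene in which C8 now bears the ester group on a double-bond carbon and C7 keeps its hydrogen as a double-bond carbon. The two barriers told here count from the reactant at its lowest located minimum; in this class one molecule passes through the saddle point; all at B3LYP-D3(BJ)/def2-SVP, geometries and harmonic frequencies too, as an ideal gas at 298.15 K and 1 atm. A free energy of activation holds more than the electronic barrier: the changes in zero-point energy and thermal enthalpy, and the entropy change times minus the temperature. In electronic energy the barrier is 29.2 kcal/mol, in free energy 26.3 kcal/mol: this step's correction comes to -2.9 kcal/mol. -0.8 kcal/mol is the entropy term by itself: translation and nearly all rotation of the single molecule carry through to the saddle point unchanged. Over 244 counted steps of the class: a median correction of -3.0 kcal/mol, -3.5 kcal/mol to -2.6 kcal/mol for four in five; this step's correction lies inside that range. Taking 3.0 kcal/mol off the electronic barrier of each of these steps gave the one in free energy to within 0.5 kcal/mol in at least four cases in five: the margin to keep. Here: 29.2 kcal/mol less 3.0 kcal/mol leaves 26.2 kcal/mol, against 26.3 kcal/mol computed: 0.1 kcal/mol apart, inside the margin.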